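In `C=CC[N+:7](=[CH2:9])[O-:5].c1cncc([C:2]#[CH:4])c1>>C=CC[N:7]1[CH2:9][CH:4]=[C:2](c2cccnc2)[O:5]1` the bonds to be made are C9-C4 and O5-C2, and the multiple bonds to be reduced are C9-N7 and C4-C2.

As drawn, from left to right, this step is a 1,3-dipolar cycloaddition of a nitrone to an alkyne.

The nitrone `C=CC[N+:7](=[CH2:9])[O-:5]` has N7 at its centre, with a formal positive charge. N7 is double-bonded to C9, a methylene end, singly bonded to O5, which bears the formal negative charge, and singly bonded to an allyl group. The carbon-carbon double bond of the allyl group lies outside the set of bonds that change and passes unaltered into the product. The alkyne `[CH:4]#[C:2]c1cccnc1` is terminal: C4 bears one hydrogen, and C2 bears a pyridine ring, attached at a ring carbon separated from the ring nitrogen by one carbon. That ring also passes unaltered into the product, and its nitrogen is bonded to none of the labelled atoms.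

The two molecules combine one to one, with no atom lost. C9 and O5, the two ends of the nitrone, are the atoms that meet the alkyne. The pairing as drawn joins C9 to the terminal carbon C4, and O5 to the ring-bearing carbon C2. C9-N7 drops to a single bond. C4-C2, a triple bond in the alkyne, is a double bond in the product.

New in `C=CC[N:7]1[CH2:9][CH:4]=[C:2](c2cccnc2)[O:5]1` is an uncharged five-membered ring closed through N7, C9, C4, C2 and O5, in which C2 bears the pyridine ring and N7 the allyl group.

Geometries from B3LYP-D3(BJ)/def2-SVP; on them electronic energies in the gas phase, barriers from the separated molecules. Between B3LYP-D3(BJ)/def2-SVP and ωB97M-V/def2-TZVP this step's barrier moves by +5.6 kcal/mol: from 6.1 kcal/mol to 11.7 kcal/mol. For that change the class's median is +4.8 kcal/mol over 194 steps computed alike; eight of ten lie between +3.5 kcal/mol and +5.6 kcal/mol; this step lies at the upper edge of that span. What to allow for on a next step of this class computed alike: 1.3 kcal/mol around the barrier at B3LYP-D3(BJ)/def2-SVP with the class's median added, as in eight of ten or more of these steps. For this step the sum is 10.9 kcal/mol and the barrier at ωB97M-V/def2-TZVP 11.7 kcal/mol: 0.8 kcal/mol apart, within the allowance.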